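Let us begin with what the forecaster could see: the structures and the bonds that change, and no number of the calculation. We put the step on the board: `c1c(oc(c1)/C=N/NC(=O)c1[c:4](cc2n(c(nc2c1)SC)C)[Cl:3])[N+]([O-])=O.c1(F)cc[c:2](cc1)[O-:1]>>c1cc(oc1/C=N/NC(=O)c1[c:4]([O:1][c:2]2ccc(F)cc2)cc2n(C)c(SC)nc2c1)[N+]([O-])=O.[Cl-:3]`. As drawn, the step is an attack by an anion on a halogen-bearing aromatic carbon. Let us read the drawing together. In the substrate C4 carries Cl3, and the ring that holds C4 is fused to a five-membered ring with two nitrogens. The ring carbon next to C4 carries a carbonyl group, and the chain behind it ends in a furan ring with a nitro group. In the 4-fluorophenoxide the negative charge sits on O1, which is bonded to C2. As drawn, C4-O1 forms and C4-Cl3 breaks, and chloride stands by itself on the product side.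

The forecaster expected only limited activation at C4. The forecaster reasoned that the neighbouring carbonyl and the fused ring should take up some negative charge, while the ring nitrogen and the methylthio group would offset part of that. The forecaster thought the nitrofuran would help mainly at a distance. It assumed that the anion would be tightly bound at the acidic amide hydrogen and that part of this binding would be given up in reaching C4. The forecaster inferred its barrier from these points. The forecaster pictured C4-O1 at the saddle point as longer than the finished bond. It expected C4-Cl3 to be stretched there but unbroken, since chloride should depart only once oxygen is substantially bonded.

Now we turn to the calculation. The neural network potential OrbMol v2 produced both energies and geometries. From here on, the zero is the two partners' complex, in gas-phase electronic energy, where nothing else is named. How high is the climb? The step has a barrier of 26.0 kcal/mol. The blind forecast of 23.0 kcal/mol for the barrier ended up 3.0 kcal/mol too low. For the step as a whole we write down a -14.7 kcal/mol reaction energy from one end of the path to the other, with the products together as one complex. The path was traced from a single starting conformer.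

Now the saddle point itself. Charges and Wiberg bond orders were computed with GFN2-xTB. On the board we note a C4-O1 bond order of 0.58 at the transition state, beside a C4-Cl3 bond order of 0.85. For the bond between O1 and its own ring, the same picture has a C2-O1 bond order of 1.12. Then the two partners: the substrate has taken up charge at the transition state, and the 4-fluorophenoxide has given up charge at the saddle point.

Let us take the lengths one bond at a time. In the product we find C4-O1 of length 1.37 Å in the path's last minimum, and the saddle point has C4-O1 at 1.71 Å at the transition state. The forecast of 1.85 Å for C4-O1 came out 0.14 Å too long. For C4-Cl3 the reactant shows C4-Cl3 of length 1.74 Å at the path's reactant end, and the saddle point shows a C4-Cl3 separation of 1.84 Å at the saddle point. The forecast of 2.08 Å for C4-Cl3 lay 0.24 Å too long. The potential approximates ωB97M-V with def2-TZVPD. The energy of the saddle point was lowered by three tenths of a kcal/mol, to agree with DFT on steps of this kind.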